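Which bonds change when these two molecules react, `[BH3-:5][NH3+:3].FC(F)[CH:1]=[O:8]>>[BH2:5][NH2:3].FC(F)[CH2:1][OH:8]`, and what does each reacting atom carry on either side of the arrow?

As drawn, from left to right, this step is a transfer of two hydrogens from an amine borane to a carbonyl group.

Two bonds have to be made, H3-O8 and H5-C1, and two have to be broken, H3-N3 and B5-H5. C1-O8 drops to a single bond in the same step. Take the molecules one at a time. The amine borane on the left is ammonia borane, `[BH3-:5][NH3+:3]`. A single bond joins B5 and N3. B5 carries three hydrogens, H5 among them, and a formal negative charge; N3 carries three hydrogens, H3 among them, and a formal positive charge. Its partner is difluoroacetaldehyde, `[O:8]=[CH:1]C(F)F`. The carbonyl carbon C1 is double-bonded to O8 and bears one hydrogen and a difluoromethyl group, so both fluorines stand on the carbon next to C1. O8 is bonded to C1 alone.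

Now look at where the two hydrogens stand. H5 and H3 sit on neighbouring atoms of the amine borane, H5 on boron and H3 on nitrogen. Their new places are neighbouring atoms too: the hydrogen from boron goes to the carbon of the carbonyl group, and the hydrogen from nitrogen goes to its oxygen. On the right, C1 bears two hydrogens and O8 is a hydroxyl oxygen, in the alcohol `OCC(F)F`, while `[BH2:5][NH2:3]` has two hydrogens each on B5 and N3, both atoms formally neutral.

Gas phase, electronic energies, barriers from the complex of the two partners; the geometries come from B3LYP-D3(BJ)/def2-SVP.

At M06-2X/def2-TZVP the saddle point lies 3.7 kcal/mol below the separated molecules and above the complex to which they first bind, 7.6 kcal/mol below them: the barriers here count from that complex.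

From M06-2X/def2-TZVP to ωB97M-V/def2-TZVP this step's barrier goes from 3.9 kcal/mol to 5.5 kcal/mol: by +1.6 kcal/mol.

That move has a median of +2.3 kcal/mol in its class (155 steps computed alike) and runs from +1.7 kcal/mol to +2.9 kcal/mol in eight of ten: this step lies under the lower end of that span.

For a next step of this class computed alike: add the class's median to the barrier at M06-2X/def2-TZVP and allow for 0.6 kcal/mol: in eight of ten or more of these steps the sum lay that near the barrier at ωB97M-V/def2-TZVP.

For this step the sum did not come within the allowance: 6.2 kcal/mol, 0.7 kcal/mol from its barrier at ωB97M-V/def2-TZVP; taken as it is, the barrier at M06-2X/def2-TZVP misses that at ωB97M-V/def2-TZVP by 1.6 kcal/mol; this step is one of the 155 steps counted.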